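The bonds to be broken in `O=C(C(F)(F)F)[C@@H:7]1[CH2:11][C@@H:4]2[CH:8]=[CH:10][C@H:3]1[CH:6]=[CH:2]2>>O=C(C(F)(F)F)[CH:7]=[CH2:11].[cH:4]1[cH:8][cH:10][cH:3][cH:6][cH:2]1` are C4-C11 and C3-C7. As drawn, from left to right, this step is a retro-Diels-Alder loss of an alkene from a bicyclooctadiene to an arene. The reactant, `O=C([C@@H:7]1[CH2:11][C@H:4]2[CH:2]=[CH:6][C@@H:3]1[CH:10]=[CH:8]2)C(F)(F)F`, is a bicyclic ketone. Its bridgehead carbons are C3 and C4, and three bridges of two carbons each run between them: C8 and C10, joined by a double bond; C6 and C2, joined by the other double bond; and C7 and C11, joined by a single bond. Each of the two bonds to be broken runs from a bridgehead into the saturated bridge, C4-C11 at one end and C3-C7 at the other. No new bond joins atoms that were apart in the reactant: as drawn, one molecule becomes two, and every other change in bonding lies between atoms already joined. The alkene `[CH2:11]=[CH:7]C(=O)C(F)(F)F` takes C7 and C11, and the arene `[cH:4]1[cH:8][cH:10][cH:3][cH:6][cH:2]1` takes the remaining six labelled carbons, C4, C8, C10, C3, C6 and C2. C7-C11, a single bond in the reactant, rises to a double bond. In the reactant C8-C10 and C6-C2 are drawn as double bonds, and C4-C8, C4-C2, C10-C3 and C3-C6 as single bonds; in the arene these six bonds make up one ring, all six drawn alike.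

The two ends of the saturated bridge differ. C11 is a methylene end and bears two hydrogens. C7 bears one hydrogen and an acyl group: a carbonyl carbon stands directly on C7, and that carbon carries the oxygen and a trifluoromethyl group. None of the bonds of this group stands among those that change as drawn, and the group stays on C7, so in the alkene the carbonyl carbon stands directly on the double bond between C7 and C11. The bridgeheads bear one hydrogen each. C3 has the substituted carbon C7 as its neighbour across the bond to be broken, and C4 has the methylene carbon C11. Each of C8, C10, C6 and C2 bears one hydrogen, and no other group sits on these two bridges. The one substituent of the reactant thus stands on C7, at one of the two bonds to be broken, while the atoms of C4-C11 carry hydrogen alone beyond their ring bonds.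

A bond's progress is the share made of its change in Wiberg bond order from end to end of the path; the energies, electronic, in the gas phase, at B3LYP-D3(BJ)/def2-SVP, count from the minimum at the reactant end of the path. 18.2 kcal/mol up to the saddle point, -12.5 kcal/mol from end to end of the path. At the saddle point C4-C11 measures 1.81 Å (bond order 0.65) and C3-C7 measures 2.38 Å (bond order 0.32). The 43 steps of its class, computed alike, have a median of 50% for how far the two breaking bonds have come at the saddle point, and eight of ten lie between 49% and 50%; here it is 49% on the mean: this step lies at the lower edge of that span. Of these steps the half with a reaction energy of -10.3 kcal/mol or under has its saddle points at a median of 49%, the other half at 50%: in this class the two halves do not part clearly; this step is of the more downhill half. Three classes computed alike, in the order of their median reaction energies, each with that median and with the median of how far the bonds have come at its saddle points: a 1,3-dipolar cycloaddition of an azomethine imine to an alkene, 120 steps: -37.5 kcal/mol, 31%; this step's class, 43 steps: -10.3 kcal/mol, 50%; a 1,3-shift of a silyl group from nitrogen to oxygen, 46 steps: +9.2 kcal/mol, 51%. On the same geometries the more reliable ωB97M-V/def2-TZVP gives this step a barrier of 26.8 kcal/mol and a reaction energy of -5.6 kcal/mol. At ωB97M-V/def2-TZVP the median reaction energy for this step's class would be about -5 kcal/mol in place of -10.3 kcal/mol.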